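The azide `C[N:9]=[N+:2]=[N-:1]` carries a methyl group on N9, which is joined through N2 to the end nitrogen N1; as drawn, N2 bears a formal positive charge and N1 a formal negative charge. The alkene `CC(=O)O[CH:3]=[C:6](C)C` has its double bond between C3 and C6: C3 bears an acetoxy group and a hydrogen, and C6 bears two methyl groups. On the product side stands `CC(=O)O[C@H:3]1[N:1]=[N:2][N:9](C)[C:6]1(C)C`. The step drawn here, read from left to right, is a 1,3-dipolar cycloaddition of an azide to an alkene. Two bonds form: N9-C6 joins the methyl-bearing nitrogen to the carbon with the two methyl groups, and N1-C3 joins the end nitrogen to the carbon with the acetoxy group. In the drawing, N9-N2 drops to a single bond and C6-C3 drops to a single bond. The new ring has five members, three nitrogens in a row and two carbons, with a double bond between N1 and N2. The product carries no formal charges. C3 now holds N1, C6, the acetoxy oxygen and a hydrogen, and it is drawn with a defined configuration. C6 holds N9, C3 and the two methyl groups. The comparison is of electronic energies in the gas phase; one set of geometries, optimised at B3LYP-D3(BJ)/def2-SVP, serves both levels; reaction energies are differences between the separate, relaxed molecules of the two sides. This step's reaction energy is -19.2 kcal/mol at B3LYP/def2-SVP and -28.1 kcal/mol at B3LYP-D3(BJ)/def2-SVP: a shift of -8.9 kcal/mol. Within the class, over 636 counted steps, shifts run from -9.2 kcal/mol to -6.0 kcal/mol in eight cases of ten, with a median of -7.5 kcal/mol; this step, one of those counted, lies inside that span. On a further step of the class, the estimate of the reaction energy at B3LYP-D3(BJ)/def2-SVP is the value at B3LYP/def2-SVP less 7.5 kcal/mol, allowing 1.7 kcal/mol, as far as that span reaches from the median; the margin tells how well the one level can stand in for the other in this class, not how accurate either is. Worked on this step, -19.2 kcal/mol less 7.5 kcal/mol makes -26.7 kcal/mol, where B3LYP-D3(BJ)/def2-SVP gives -28.1 kcal/mol; 1.4 kcal/mol apart, inside the margin.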